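Which bonds change when the two molecules of this step join, and where does the shift of its barrier stand in its class? In `[CH:2]#[N+:9][S-:6].c1coc([CH:8]=[O:4])n1>>c1coc([C@H:8]2[CH:2]=[N:9][S:6][O:4]2)n1`, C2 carries one hydrogen, and C8 is an aldehyde carbon that carries one hydrogen and an oxazole ring, bonded at the ring carbon between the ring oxygen and the ring nitrogen. The step drawn here, read from left to right, is a 1,3-dipolar cycloaddition of a nitrile sulfide to a carbonyl group. This way round is one of two ways in which these two partners could add; calculation alone does not settle which way such partners take in an experiment. The nitrile sulfide is a chain of three atoms, C2, N9 and S6, with a formal positive charge on N9 and a formal negative charge on S6. The aldehyde brings the carbonyl pair C8 and O4. Two bonds form: C2-C8 joins the carbon end of the chain to the carbonyl carbon, and S6-O4 joins the sulfur end to the carbonyl oxygen. C8-O4 drops to a single bond, and C2-N9, a triple bond in the reactant, is a double bond in the product. The new five-membered ring runs C8, C2, N9, S6, O4 and holds no formal charge. C8 is a stereocentre in the product, drawn with one configuration. All barriers rest on electronic energies from B3LYP-D3(BJ)/def2-SVP; a barrier is counted from the separated molecules; nothing was optimised in a solvent model: the gas-phase geometries are kept, and the energy in such a model is computed on them as they are. For this step a barrier of 11.4 kcal/mol in the gas phase stands beside one of 15.0 kcal/mol in a conductor-like polarizable continuum model of acetonitrile: the change of medium shifts the barrier by +3.6 kcal/mol. Across the 49 steps counted in this class, the shift of the barrier has +3.8 kcal/mol as its median and +2.1 kcal/mol to +5.4 kcal/mol as the span of eight in ten; this step is not one of the counted; it lies within that span; like most steps that carry a note of their own, this step was left out of the count. As for a further step of this class, the barrier in the conductor-like model of acetonitrile is estimated as the one in the gas phase plus 3.8 kcal/mol; that estimate has a margin of 1.7 kcal/mol, the farthest that the span runs from its median; the margin tells how well the one medium's barrier can stand in for the other's, nothing on the continuum model's accuracy. On the present step 11.4 kcal/mol plus 3.8 kcal/mol comes out at 15.2 kcal/mol, and the calculation in the conductor-like model of acetonitrile has 15.0 kcal/mol, a distance of 0.2 kcal/mol, inside the margin; with nothing added the gap would be 3.6 kcal/mol.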